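The reaction `C=C[C:5]#[N+:6][O-:3].CO/[CH:4]=[CH:9]/C=O>>C=C[C:5]1=[N:6][O:3][C@H:9](C=O)[C@H:4]1OC` asks for two new bonds: C5-C4 forms and O3-C9 forms, C5-N6 drops to a double bond and C4-C9 drops to a single bond. No atom loses a neighbour in this change. One partner, `C=C[C:5]#[N+:6][O-:3]`, is a nitrile oxide: a chain of C5, N6 and O3, with a triple bond between C5 and N6, a formal positive charge on N6, a formal negative charge on O3 and a vinyl group on C5. The other partner, `CO/[CH:4]=[CH:9]/C=O`, has a double bond between C4 and C9, with a methoxy group on C4 and a formyl group on C9. The chain offers two ends, C5 and O3, and the alkene offers two carbons, C4 and C9. Joining each end to one carbon closes a ring: in the product `C=C[C:5]1=[N:6][O:3][C@H:9](C=O)[C@H:4]1OC` the five-membered ring runs from C5 through N6, O3, C9 and C4 and back to C5. The pairing as drawn puts C5 on the methoxy-bearing carbon C4 and O3 on the formyl-bearing carbon C9. The formal charges are gone in the product: N6 has four bonds to its neighbours in the nitrile oxide and three in the ring, while O3 has one and then two. The vinyl double bond on C5 and the formyl group on C9 reach the product unchanged as drawn. C4 and C9 are drawn as stereocentres in the product: C4 carries hydrogen, methoxy, C5 and C9, and C9 carries hydrogen, formyl, O3 and C4. Both new bonds arise in the same step, and the question is how high its saddle point stands.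

No structure was relaxed in a solvent: each number there rests on single points at the gas-phase geometries and is set against the gas phase; energies are electronic, at B3LYP-D3(BJ)/def2-SVP, the barrier counted from the complex of the two partners; 0.5 kcal/mol or less counts as about the same. At the saddle point the reacting atoms form a ring of five atoms, and the formyl group is s-cis to the reacting C4-C9 double bond. The calculation gives this step a barrier of 17.8 kcal/mol in the gas phase. For acetonitrile, the conductor-like model raises the barrier by 1.4 kcal/mol; SMD raises it by 1.3 kcal/mol. For toluene, the conductor-like model raises the barrier by 0.7 kcal/mol; SMD raises it by 1.2 kcal/mol. In the conductor-like model the barrier comes out 0.7 kcal/mol higher in acetonitrile than in toluene. Charges are IAO charges. The labelled atoms are, as drawn, the nitrile oxide atoms C5, N6 and O3 and the alkene carbons C4 and C9; at them C5-C4 forms, O3-C9 forms, C5-N6 drops to a double bond, C4-C9 drops to a single bond, and N6-O3 stands as a single bond in both drawings. The labelled atoms bear 0.28 e less charge, whatever its sign, at the transition state than at the reactant end of the path. Of every 100 steps computed alike whose labelled atoms bear over 0.10 e less charge, signs aside, at the transition state, acetonitrile in the conductor-like model lowers the barrier in 31, leaves it about the same in 35 and raises it in 34: this step is one of the 34 with the higher barrier; in SMD acetonitrile raises this step's barrier.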